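Take the reaction `C[C@H]1C[C@@H](C)C[C@@H](Oc2c(c(C)[nH:3][c:4](=[O:6])c2C(=O)OCC)CC)C1.[OH2:2]>>CCOC(=O)c1c(O[C@H]2C[C@H](C[C@H](C2)C)C)c(c([n:3][c:4]1[OH:6])C)CC.[OH2:2]`.

The forecaster pictured one water molecule bridging the ring nitrogen and the carbonyl oxygen. It reasoned that the water would hand H2 to O6 while taking H3 from N3, so that both protons would move in a single concerted event. The forecaster reasoned that the bridge would give nearly linear proton transfers and would make the barrier easier to climb than in a shift with no water.

As drawn, the reactant has H3 on N3 and the carbonyl oxygen O6 on C4, and the water brings H2 on O2. In the product O6 carries the former H2, N3 carries no hydrogen, and the former H3 sits on O2. O6-H2 and H3-O2 form, N3-H3 and H2-O2 break, and C4-O6 becomes single. The ring also carries an ethyl ester on the carbon next to C4, a dimethylcyclohexyl ether on the carbon beyond it, an ethyl group on the next carbon, and a methyl group on the carbon joined to N3.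

The forecaster was shown the drawings, the changing bonds, the method and the questions, but no number. The forecaster judged that the ester group beside C4 would make O6 somewhat less basic. It assumed a compact transition state. The forecaster reasoned from an electronic barrier. It reasoned that loss of zero-point energy in the moving protons should bring the free energy barrier below that figure, and that a small entropy penalty from tightening the ring should take back some of that. The forecaster expected the transfer to be concerted but asynchronous. It reasoned that the carbonyl oxygen should be the stronger base. The forecaster expected O6 to have largely taken H2 from the water at the saddle point, and it expected N3-H3 to be substantially stretched.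

In kind, the step is a proton shift from a nitrogen to the oxygen of the carbonyl group beside it, with water carrying the proton.

The source of structures and energies is OrbMol v2 (a neural network potential). The potential approximates ωB97M-V with def2-TZVPD. A small network taught on like steps at the potential's target DFT level adjusted the electronic energies and left the geometries unchanged.

Gas-phase free energy (low modes after Grimme, 1 atm and 298 K) is meant, measured from the complex of the two partners.

GFN2-xTB yielded the bond orders, of Wiberg's kind.

Now the height of the step. For this step the computation shows a barrier of 12.0 kcal/mol. The blind guess of 13.0 kcal/mol for the barrier came out 1.0 kcal/mol too high. The balance of the step comes to a reaction energy of 2.1 kcal/mol between the two end minima, where the products remain together as one complex. One arrangement and conformer of the partners was followed, and a lower one is not ruled out.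

Now the bonds around the water. In the reactant O2 holds H2 with H2-O2 measuring 0.98 Å at the path's reactant end. The saddle point has H2-O2 at 1.26 Å in the transition state and an H3-O2 distance of 1.26 Å at the saddle. In the product O2 holds the former H3 with H3-O2 at 0.98 Å at the path's product end.

How far have the bonds changed at the transition state? On O6 and N3 it shows an O6-H2 bond order of 0.46 at the saddle point and an N3-H3 bond order of 0.46. Around O2 it shows an H3-O2 bond order of 0.42 and an H2-O2 bond order of 0.38. The carbon-oxygen bond of the ring has a C4-O6 bond order of 1.30.

Now the nitrogen. In the reactant N3 carries H3 with an N3-H3 distance of 1.02 Å at the reactant end. The saddle point has N3-H3 at 1.24 Å. The forecast of 1.28 Å for N3-H3 proved 0.04 Å too long.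

The remaining question is the oxygen. In the product O6 carries the former H2 with O6-H2 measuring 0.98 Å at the path's product end. The saddle point has an O6-H2 separation of 1.17 Å. The guess of 1.18 Å for O6-H2 lay 0.01 Å too long. The thermal terms stem from the potential without the correction.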